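Notes to self, structures before anything else: `CC[C:8]#[N+:9][O-:4].CCO[C:3](C)=[CH2:1]>>CCO[C@@:3]1(C)[O:4][N:9]=[C:8](CC)[CH2:1]1`. On the left-hand molecule, C8 carries an ethyl group and is joined by a triple bond to N9, which bears the formal positive charge. N9 also holds O4, which bears the formal negative charge. On the other partner, C3 carries a methyl group and an ethoxy group, and C1 is a bare methylene end, joined to C3 by the double bond. Two bonds form: C8-C1 and O4-C3. C1-C3 drops to a single bond. C8-N9 is drawn triple on the left and double on the right. As drawn, the product has C3, O4, N9, C8 and C1 in a five-membered ring, with two oxygens on C3 and the ethyl group still on C8.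

As drawn, from left to right, this step is a 1,3-dipolar cycloaddition of a nitrile oxide to an alkene.

The saddle point and the minima on both sides were optimised at B3LYP-D3(BJ)/def2-SVP in the gas phase. At the saddle point, the reacting atoms form a ring of five atoms. Every other level in these notes is a single point on those geometries. How high is the barrier at the geometry's own level? How far does that number differ at each of the other levels? And what does each level give for the reaction energy?

Energies are given in electronic energy at B3LYP-D3(BJ)/def2-SVP in the gas phase and a barrier is counted from the separated molecules, unless something else is named.

The calculation finds a barrier of 9.7 kcal/mol at B3LYP-D3(BJ)/def2-SVP in the gas phase, in electronic energy, above the separated molecules. For the step from end to end, it yields a reaction energy of -45.3 kcal/mol at B3LYP-D3(BJ)/def2-SVP in the gas phase, in electronic energy, between the separate, relaxed molecules of the two sides.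

Now the other levels, beginning with the two that share a basis set. The next level, on those same geometries, brings a barrier of 15.0 kcal/mol at B3LYP/6-31G(d)//B3LYP-D3(BJ)/def2-SVP in the gas phase, in electronic energy, above the separated molecules. Its entry for the whole step is a reaction energy of -42.4 kcal/mol at B3LYP/6-31G(d)//B3LYP-D3(BJ)/def2-SVP in the gas phase, in electronic energy, between the separate, relaxed molecules of the two sides. From B3LYP-D3(BJ)/def2-SVP to B3LYP/6-31G(d)//B3LYP-D3(BJ)/def2-SVP the barrier, counted from the separated molecules, rises by 5.3 kcal/mol; both barriers are in electronic energy in the gas phase.

Keeping that basis set and changing to a different density functional method, the calculation on the same geometries comes out with a barrier of 13.5 kcal/mol at M06-2X/6-31G(d)//B3LYP-D3(BJ)/def2-SVP in the gas phase, in electronic energy, above the separated molecules. Beside it goes a reaction energy of -55.3 kcal/mol at M06-2X/6-31G(d)//B3LYP-D3(BJ)/def2-SVP in the gas phase, in electronic energy, between the separate, relaxed molecules of the two sides. From B3LYP-D3(BJ)/def2-SVP to M06-2X/6-31G(d)//B3LYP-D3(BJ)/def2-SVP the barrier, counted from the separated molecules, rises by 3.8 kcal/mol; both barriers are in electronic energy in the gas phase.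

The last level on my list uses the basis set of the geometry's own level again. Here the saddle point stands at a barrier of 10.6 kcal/mol at PBE0-D3(BJ)/def2-SVP//B3LYP-D3(BJ)/def2-SVP in the gas phase, in electronic energy, above the separated molecules. For the whole step, I note a reaction energy of -51.6 kcal/mol at PBE0-D3(BJ)/def2-SVP//B3LYP-D3(BJ)/def2-SVP in the gas phase, in electronic energy, between the separate, relaxed molecules of the two sides. From B3LYP-D3(BJ)/def2-SVP to PBE0-D3(BJ)/def2-SVP//B3LYP-D3(BJ)/def2-SVP the barrier, counted from the separated molecules, moves by 0.9 kcal/mol: the two values count as about the same; both barriers are in electronic energy in the gas phase.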